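`c1c(C2CC2)[c:6]([O:1][CH2:2][CH:8]=[CH2:9])[cH:4][cH:7][cH:3]1`

Reading the drawing: on the benzene ring, C6 carries O1, one neighbour of C6 carries a cyclopropyl group, and the other neighbour, C4, carries hydrogen. O1 carries an allyl chain, with C2 as the methylene attached to oxygen, C8 as the inner alkene carbon and C9 as the terminal methylene. C7 and C3 continue the ring from C4, each with its hydrogen. The step as drawn: `c1c(C2CC2)[c:6]([O:1][CH2:2][CH:8]=[CH2:9])[cH:4][cH:7][cH:3]1>>C1=C(C2CC2)[C:6](=[O:1])[C@H:4]([CH2:9][CH:8]=[CH2:2])[CH:7]=[CH:3]1`.

The step drawn here, read from left to right, is a Claisen-type [3,3]-sigmatropic rearrangement of an allyl vinyl or allyl aryl ether, sulfide or amine.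

One bond forms and one breaks. C4-C9 is the new bond, joining the ring carbon at C4 to the terminal methylene of the allyl chain. O1-C2 breaks, and the chain leaves oxygen. Three bonds of the chain and the ether change order as well: C6-O1 rises to a double bond, C2-C8 rises to a double bond, and C8-C9 drops to a single bond. Inside the ring, C4-C6 and C4-C7 each drop to a single bond, and C7-C3 rises to a double bond. At the saddle point six of the labelled atoms, O1, C2, C8, C9, C4 and C6, form a ring with the shape of a boat, and C4-C7 and C7-C3, which also change, lie outside that ring. The product `[CH2:2]=[CH:8][CH2:9][C@@H:4]1[CH:7]=[CH:3]C=C(C2CC2)[C:6]1=[O:1]` is a cyclohexadienone: the benzene ring is gone, C6 bears a ketone oxygen, and C4 bears hydrogen and the allyl chain, now attached through C9, with C2 as its new terminal methylene. The cyclopropyl group stays on its ring carbon.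

Counted from the reactant at its lowest located minimum: electronic energies, gas phase, geometries from B3LYP-D3(BJ)/def2-SVP throughout. 39.2 kcal/mol at B3LYP/def2-SVP, 35.9 kcal/mol at B3LYP-D3(BJ)/def2-SVP: this step's barrier moves by -3.3 kcal/mol between the two. For that change the class's median is -3.3 kcal/mol over 2,091 steps computed alike; eight of ten lie between -5.2 kcal/mol and -1.6 kcal/mol; this step lies inside that span. The barrier at B3LYP/def2-SVP with the class's median added came within 1.9 kcal/mol of the barrier at B3LYP-D3(BJ)/def2-SVP in eight of ten or more of these steps: allow for as much on a next step of the class. Tried on this step: 35.9 kcal/mol expected, 35.9 kcal/mol found at B3LYP-D3(BJ)/def2-SVP: off by 0.0 kcal/mol, inside the allowance.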